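`Clc1ccc(C2([S@@H+:6][SiH2-:3])CC2)cc1`

Take the sulfur atom S6 in the left-hand structure. It bears a formal positive charge and has three neighbours: the hydrogen H6, the silicon Si3 and a saturated ring carbon. Si3 bears a formal negative charge and carries two hydrogens besides its bond to S6. The saturated ring in this molecule has three atoms, and the carbon that carries the heteroatom chain also carries a chlorophenyl group.

The reaction as drawn is `Clc1ccc(C2([S@@H+:6][SiH2-:3])CC2)cc1>>Clc1ccc(C2([S:6][SiH3:3])CC2)cc1`.

On the right, Si3 carries three hydrogens, S6 carries no hydrogen, and both formal charges are gone. So the S6-H6 bond breaks and the Si3-H6 bond forms, while Si3 and S6 stay joined.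

The step drawn here, read from left to right, is a shift of a hydrogen from sulfur to silicon in the Lewis adduct of a silylene with a single thiol molecule, the second half of the insertion into the S-H bond, computed in the gas phase.

One saddle point stands between these two structures, and its barrier can be quoted in several ways. How high is the climb, from which starting point is it counted, and at which level?

Throughout, the level is ωB97M-V/def2-TZVP//B3LYP-D3(BJ)/def2-SVP in the gas phase, the energies are given in electronic energy and a barrier is counted from the reactant at its lowest located minimum, unless something else is named. The calculation assigns this saddle point a barrier that comes to 19.6 kcal/mol above the reactant at its lowest located minimum, in electronic energy at ωB97M-V/def2-TZVP//B3LYP-D3(BJ)/def2-SVP in the gas phase.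

Does the count have a second starting point? The minimum at the reactant end of the path is one of its own. That starting point gives the saddle point a barrier that comes to 17.4 kcal/mol above the minimum at the reactant end of the path, in electronic energy at ωB97M-V/def2-TZVP//B3LYP-D3(BJ)/def2-SVP in the gas phase.

What happens to the height when the structures stay fixed and the level of theory changes?

Level after level on the same structures (the saddle point and the minima on both sides, from B3LYP-D3(BJ)/def2-SVP), the barrier in electronic energy above the reactant at its lowest located minimum in the gas phase reads 15.2 kcal/mol at B3LYP-D3(BJ)/def2-SVP, 16.3 kcal/mol at B3LYP/6-31G(d), 18.4 kcal/mol at M06-2X/def2-TZVP, 16.5 kcal/mol at PBE0-D3(BJ)/def2-TZVP and 19.6 kcal/mol at ωB97M-V/def2-TZVP.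

Each of these levels can also be set against the level of the geometry. In the first comparison, in electronic energy in the gas phase, the change from B3LYP-D3(BJ)/def2-SVP to B3LYP/6-31G(d)//B3LYP-D3(BJ)/def2-SVP raises the barrier, counted from the reactant at its lowest located minimum, by 1.1 kcal/mol. In the second, in electronic energy in the gas phase, the change from B3LYP-D3(BJ)/def2-SVP to M06-2X/def2-TZVP//B3LYP-D3(BJ)/def2-SVP raises the barrier, counted from the reactant at its lowest located minimum, by 3.2 kcal/mol. In the third, in electronic energy in the gas phase, the change from B3LYP-D3(BJ)/def2-SVP to PBE0-D3(BJ)/def2-TZVP//B3LYP-D3(BJ)/def2-SVP raises the barrier, counted from the reactant at its lowest located minimum, by 1.3 kcal/mol.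

Where does the step lead? Its end point is `[SiH3]SC1(c2ccc(Cl)cc2)CC1`.

The step has a -47.7 kcal/mol reaction energy between the minima at the two ends of the path, in electronic energy at ωB97M-V/def2-TZVP//B3LYP-D3(BJ)/def2-SVP in the gas phase.

The path shows a -46.3 kcal/mol reaction energy between the minima at the two ends of the path, in electronic energy at B3LYP-D3(BJ)/def2-SVP in the gas phase.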